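How high is the barrier to swinging the acyl group around on this ring nitrogen? Here is the drawing: `C1C([CH2:2][N:5]([CH2:4]1)[C:1](=[O:6])[C@@H:3](N)CC(N1CCN(CC1)C(c1ccc(F)cc1)c1ccc(F)cc1)=O)=C`. Both geometries and energies were obtained with the neural network potential OrbMol v2. Start at C1, which carries O6, C3 and N5. No bond forms or breaks: this is a turn around the bond from carbon to nitrogen in a tertiary amide. The bond that turns is C1-N5, and everything else rides along with one end or the other. N5 sits in a five-membered ring, with C2 and C4 as its two ring neighbours. The ring has a methylidene group on the carbon attached to C2, while C4 reaches that same carbon through one extra ring methylene, which gives the ring two different arms. On the acyl end, C3 holds an amino group and a methylene leading to another amide, this one on a piperazine. The far nitrogen of that piperazine bears a carbon with two fluorophenyl rings.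

The drawing leaves several things open. Which arm sits beside O6 at each end of the turn? How far do the torsions travel? What happens to C1-N5 on the way over, and what shape does N5 take? Do C1-C3 and C1-O6 join in? How far apart do the two ends lie in energy?

The side of O6 is held by C2 in the form it leaves and by C4 in the form it reaches. At the saddle point the torsion O6-C1-N5-C4 comes to 63°; it is about 150° in the form it leaves and about 0° in the form it reaches. The dihedral angle O6-C1-N5-C2 reads -55° at the saddle, against about 5° in the form it leaves and about 180° in the form it reaches. At the transition state both groups on N5 lean toward O6, one on each face of the carbonyl plane. C1-N5 is 1.44 Å in the transition structure, against 1.37 Å in the form it leaves and 1.36 Å in the form it reaches. The total of the bond angles around N5 reads about 330° at the saddle, against 352° in the form it leaves and 360° in the form it reaches. Just one of the two ways over the top was followed. C1-C3 runs from 1.54 Å through 1.52 Å at the saddle point to 1.55 Å. In the form it leaves C1-O6 is 1.21 Å, at the saddle point 1.20 Å, in the form it reaches 1.22 Å.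

Gas-phase electronic energy is meant, measured from the starting form. The turn costs a climb of 10.9 kcal/mol to the saddle point. The path was traced from one initial conformer. End minus start is 0.1 kcal/mol, too little to call one the lower. The potential imitates ωB97M-V in def2-TZVPD.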